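Take a look at today's step, everyone: `CC(=O)OC[C:7](COC(C)=O)=[O+:6][O-:4].[OH2:3]>>CC(=O)OC[C:7](COC(C)=O)([O:6][OH:4])[OH:3]`. The forecaster thought that C7 would be electrophilic because O4 carried the negative charge and O6 the positive one. It reasoned that O3 would attack C7 while H3 was handed over to O4.

The step drawn here, read from left to right, is a gas-phase addition of the O-H bond of a single water or alcohol molecule across a carbonyl oxide. Partner A is `CC(=O)OC[C:7](COC(C)=O)=[O+:6][O-:4]`, which bears O4, O6 and C7, and partner B is `[OH2:3]`, which bears H3 and O3.

Read the drawing with me. C7 is double-bonded to O6, O6 is joined to O4, and C7 also carries two acetoxymethyl groups, one on each side. Two bonds form, C7-O3 and O4-H3, and one breaks, O3-H3. C7-O6 drops to a single bond. On the right of the arrow, C7 holds O3 as a hydroxyl oxygen, and the chain through O6 and O4 ends in H3.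

What about the barrier? The forecaster reasoned that the two groups on C7 would raise it compared with the unsubstituted parent. It reasoned that the esters would partly counteract this through weak electron withdrawal along the chain. It also judged that a lone water would be a poor proton shuttle. The forecaster concluded that the proton transfer would cost energy.

And the transition state, what should it look like? The forecaster pictured the breaking O3-H3 bond stretched noticeably beyond its equilibrium length. It pictured the forming O4-H3 bond somewhat longer than that. The new C7-O3 bond was expected to be still long. The forecaster reasoned that the proton would be about midway between O3 and O4. It concluded that the transition state would be central.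

Now let us open the calculation, starting with the frontier orbitals. Which pairing of orbitals lies closer? On one side you have the HOMO of partner A at -6.7 eV at B3LYP-D3(BJ)/def2-SVP with the LUMO of partner A at -2.4 eV at B3LYP-D3(BJ)/def2-SVP. The other molecule brings the HOMO of partner B at -7.9 eV at B3LYP-D3(BJ)/def2-SVP with the LUMO of partner B at 1.2 eV at B3LYP-D3(BJ)/def2-SVP. The gap from the HOMO of partner A to the LUMO of partner B at B3LYP-D3(BJ)/def2-SVP, 7.9 eV, is larger than the gap from the HOMO of partner B to the LUMO of partner A at B3LYP-D3(BJ)/def2-SVP, 5.5 eV.

On to energies, with one convention to keep in mind: energies are given in electronic energy at ωB97M-V/def2-TZVP//B3LYP-D3(BJ)/def2-SVP in the gas phase, unless something else is named, and a barrier is counted from the separated molecules.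

How high is the step? The calculation gives a barrier of 8.1 kcal/mol in electronic energy above the complex of the two partners at ωB97M-V/def2-TZVP//B3LYP-D3(BJ)/def2-SVP in the gas phase. A second count of the same saddle point comes to a barrier of -1.5 kcal/mol in electronic energy above the separated molecules at ωB97M-V/def2-TZVP//B3LYP-D3(BJ)/def2-SVP in the gas phase. The blind forecast of 19.0 kcal/mol for the barrier in electronic energy above the separated molecules at ωB97M-V/def2-TZVP//B3LYP-D3(BJ)/def2-SVP in the gas phase was 20.5 kcal/mol too high. The separated molecules first bind to a complex that lies 9.6 kcal/mol below them; the saddle point lies above that complex and below the separated molecules: hence the minus sign. For the whole step the calculation arrives at a reaction energy of -49.8 kcal/mol in electronic energy between the separate, relaxed molecules of the two sides at ωB97M-V/def2-TZVP//B3LYP-D3(BJ)/def2-SVP in the gas phase.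

Let us turn to the geometry, beginning with the bond to the incoming oxygen. The optimised structure has C7-O3 measuring 2.03 Å at the transition state, against C7-O3 measuring 1.40 Å at the product end of the path.

Where does the hydrogen stand? Compare O4-H3 measuring 0.98 Å with O4-H3 measuring 1.46 Å at the transition state. The forecast of 1.30 Å for O4-H3 was 0.16 Å too short.

On the water side, you start from O3-H3 measuring 0.98 Å at the reactant end of the path and arrive at O3-H3 measuring 1.08 Å at the transition state. The forecast of 1.15 Å for O3-H3 was 0.07 Å too long, which counts as a hit.

What do the electrons say? Bond orders are Wiberg bond orders in the IAO basis and charges are IAO charges, at B3LYP-D3(BJ)/def2-SVP. The water oxygen carries O3 with a charge of -0.71 e at the reactant end of the path, then O3 with a charge of -0.61 e at the transition state. Its hydrogen carries H3 with a charge of 0.33 e at the reactant end of the path, then H3 with a charge of 0.33 e at the transition state.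

For the bonds themselves, you read C7-O3 with a bond order of 0.32, O4-H3 with a bond order of 0.28 and O3-H3 with a bond order of 0.61. The old double bond appears as C7-O6 with a bond order of 1.37. The path runs in one stage, and along the path O4-H3 and O3-H3 change together. The three bonds carry a synchronicity of 0.89 at the transition state.

So how far along is the system at the saddle point? C7-O3 stands at 32% of its change in bond order at the transition state. O4-H3 stands at 24% of its change in bond order, and O3-H3 stands at 23% of its change in bond order. On average the three forming and breaking bonds stand at 26% of their change in bond order. The blind forecast that the transition state would be central does not hold: the transition state is early.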